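The reaction as drawn is `FC(F)(F)[C:9](=[O:4])[N-:3][N+:5]#[C:7]c1ccccc1>>FC(F)(F)[c:9]1[o:4][c:7](-c2ccccc2)[n:5][n:3]1`. A trifluoromethyl group sits on C9 and a phenyl ring sits on C7.

As drawn, from left to right, this step is a ring closure of an N-acyl nitrile imine to a 1,3,4-oxadiazole.

What is the molecule on the left? The reactant `FC(F)(F)[C:9](=[O:4])[N-:3][N+:5]#[C:7]c1ccccc1` is an open chain of five atoms: O4, C9, N3, N5, C7. C9 carries O4 as a carbonyl oxygen and is joined to N3, which bears a formal negative charge. N3 is joined to N5, which bears a formal positive charge, and N5 is tied to C7 by a triple bond. O4 and C7 stand at the two ends of this chain.

And the molecule on the right? The product `FC(F)(F)c1nnc(-c2ccccc2)o1` carries no formal charge and holds a five-membered ring of one oxygen, two nitrogens and two carbons.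

Which bonds are new, and which are gone? One bond is new: C7-O4 forms and closes the ring between the two ends of the chain. No link between two atoms is gone outright. With the ring drawn in alternating single and double bonds, C9-O4, double on the left, drops to a single bond. N3-C9, single on the left, rises to a double bond. C7-N5, triple on the left, is a double bond on the right.

What stands at the two atoms of the new bond? C7 has two partners on the left, N5 and the phenyl ring, and O4 is its third on the right. O4 has one partner on the left, C9, and two on the right.

One set of geometries, optimised at B3LYP-D3(BJ)/def2-SVP, serves both levels; by reaction energy is meant the difference between the reactant and the product, each at its lowest located minimum; the comparison is of electronic energies in the gas phase. For this step the calculation gives a reaction energy of -28.5 kcal/mol at B3LYP-D3(BJ)/def2-SVP and of -37.0 kcal/mol at ωB97M-V/def2-TZVP: a shift of -8.5 kcal/mol. Among the 134 steps counted for this class, shifts run from -9.7 kcal/mol to -8.1 kcal/mol in eight cases of ten, with a median of -8.9 kcal/mol; among those counted, this step lies inside that span. With a further step of this class in hand, the estimate of the reaction energy at ωB97M-V/def2-TZVP is the value at B3LYP-D3(BJ)/def2-SVP less 8.9 kcal/mol, usually to within 0.8 kcal/mol, that span's farthest reach from its median; the margin tells how well the one level can stand in for the other in this class, not how accurate either is. For this step the rule yields -28.5 kcal/mol less 8.9 kcal/mol, that is -37.4 kcal/mol, against -37.0 kcal/mol at ωB97M-V/def2-TZVP; the difference, 0.4 kcal/mol, is inside the margin.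

How often such an estimate holds was counted on some computed cases of the class; for further cases it may hold less often.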